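The groups at the reacting atoms can be read from the drawing, and the step as drawn is `C[C:4]#[N+:1][S-:3].COC(=O)O[CH:6]=[C:7](C)C>>COC(=O)O[C@@H:6]1[C:4](C)=[N:1][S:3][C:7]1(C)C`. As drawn, from left to right, this step is a 1,3-dipolar cycloaddition of a nitrile sulfide to an alkene.

The left side holds two molecules. The first, `C[C:4]#[N+:1][S-:3]`, is the nitrile sulfide: its reacting chain runs from C4 through N1 to S3, with a methyl group on C4, the formal positive charge on N1 and the formal negative charge on S3. The second, `COC(=O)O[CH:6]=[C:7](C)C`, is the alkene, with its double bond between C6 and C7. C6 carries one hydrogen and the oxygen of a methyl carbonate group, and C7 carries two methyl groups.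

The right side holds a single molecule, `COC(=O)O[C@@H:6]1[C:4](C)=[N:1][S:3][C:7]1(C)C`, which has a five-membered ring of three carbons, one nitrogen and one sulfur, and no formal charges. Two bonds are new on this side. C4-C6 forms, joining the carbon with the methyl group to the carbon with the carbonate oxygen. S3-C7 forms, joining the sulfur to the carbon with two methyl groups. C6-C7 drops to a single bond. C4-N1 is drawn triple in the nitrile sulfide and double in the product. The drawing has no bond that breaks outright. In the product C6 is a stereocentre, drawn with one defined configuration.

Energies, geometries and harmonic frequencies alike come from B3LYP-D3(BJ)/def2-SVP, gas phase; throughout this class two molecules become one; a reaction energy here is the product side's energy less the reactant side's, taken between the separate, relaxed molecules of the two sides; 298.15 K, every species an ideal gas at 1 atm. This step has an electronic reaction energy of -41.1 kcal/mol; in free energy it stands at -23.9 kcal/mol: a correction of +17.2 kcal/mol. By itself the entropy term is +14.8 kcal/mol: of two molecules' translation and rotation only one molecule's is left in the product; beside the entropy term stands +2.4 kcal/mol of zero-point energy and thermal enthalpy. Over 22,021 computed steps of every class in which two molecules become one (up to 28 non-hydrogen atoms), +18.1 kcal/mol is the median correction, and from +16.1 kcal/mol to +19.7 kcal/mol lie four in five; for a step whose class is not counted, that gives: electronic reaction energy plus 18.1 kcal/mol, margin 2.0 kcal/mol. That count is mostly of cycloadditions, though, and a whole class of any kind can lie outside its margin, often at about 15 kcal/mol. The 792 steps counted for this class have their median correction at +17.5 kcal/mol, and four in five of the corrections lie between +16.2 kcal/mol and +18.8 kcal/mol; this step lies inside that range. With the class known, add 17.5 kcal/mol to a further step's electronic reaction energy to get the one in free energy, with a margin of 1.3 kcal/mol, as far as that range reaches from the median; the two margins come from how far the corrections scatter; the error of the level itself is in neither. This step by the coarser rule: -23.0 kcal/mol, against -23.9 kcal/mol from the calculation, a gap of 0.9 kcal/mol, inside that rule's margin of 2.0 kcal/mol. With the class known, -41.1 kcal/mol plus 17.5 kcal/mol comes to -23.6 kcal/mol, which leaves 0.3 kcal/mol to the computed -23.9 kcal/mol, inside the class's margin of 1.3 kcal/mol; the nearer estimate is the class's. On the same geometries the more reliable ωB97M-V/def2-TZVP gives this step an electronic reaction energy of -48.3 kcal/mol.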